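Which groups sit at the reacting atoms of `CC(C)[CH2:5][S:8][S@:1](C)=[O:4]>>CC(C)[CH:5]=[S:8].C[S:1][OH:4]`? C5 carries an isopropyl group and two hydrogens, one of them H5, and its remaining bond runs to S8. S8 is bonded to S1, a stereocentre as drawn, which bears a methyl group and the oxygen O4.

As drawn, from left to right, this step is a syn elimination of a thiosulfinate over five centres, giving a thiocarbonyl compound and a sulfenic acid.

Which bonds change? H5 passes from C5 to O4: H5-C5 breaks and H5-O4 forms. S8-S1 breaks as well. C5-S8 rises to a double bond, and S1-O4 drops to a single bond. At the saddle point these reacting atoms form a ring of five atoms.

What are the two products? The thiocarbonyl compound is `CC(C)[CH:5]=[S:8]`, with one hydrogen on C5. The sulfenic acid is `C[S:1][OH:4]`, with S1 bonded to its methyl group and O4 alone.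

One level serves throughout, B3LYP-D3(BJ)/def2-SVP, and the energies are electronic; a solvent model enters by single points alone, on the geometries optimised in the gas phase; each barrier stands above the reactant at its lowest located minimum.

For this step a barrier of 17.0 kcal/mol in the gas phase stands beside one of 18.1 kcal/mol in a conductor-like polarizable continuum model of acetonitrile; that makes a shift of +1.1 kcal/mol.

Across the 89 steps counted in this class, the median of the shifts is +0.9 kcal/mol, and +0.1 kcal/mol to +1.5 kcal/mol is the span of eight in ten; this step belongs to those counted and lies within that span.

When a further step of the class is taken up, the estimate of the barrier in the conductor-like model of acetonitrile is the value in the gas phase plus 0.9 kcal/mol; the margin that goes with the estimate is 0.8 kcal/mol (so far does the span reach from its median); what the margin covers is the shift's spread among the counted steps, not a model's error; at 0.8 kcal/mol the margin is over half of the median's 0.9 kcal/mol: the rule says which way the barrier shifts rather than how far.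

Carried out on this step, the rule gives 17.0 kcal/mol plus 0.9 kcal/mol, that is 17.9 kcal/mol; in the conductor-like model of acetonitrile the calculation finds 18.1 kcal/mol, a distance of 0.2 kcal/mol, inside the margin; had nothing been added, 1.1 kcal/mol would lie between the two. Oxidised sulfur needs a larger basis than def2-SVP. This step's gas-phase barrier is better taken from ωB97M-V/def2-TZVP, which on the same geometries gives 27.2 kcal/mol.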